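`CC(C)/[CH:5]=[S+:7]/[O-:4].O=C[CH:9]=[CH2:2]`

Let us start at C9, the one position that changes. On it we try a formyl, a trifluoroacetyl, a pentafluoroethyl, a trifluoromethyl, a carbamoyl, a methoxycarbonyl and an oxazol-2-yl group. One reactant stays the same in all seven members, `CC(C)/C=[S+]/[O-]`, and the other is an alkene that carries the varied group. We write the formyl member on the board as our model: `CC(C)/[CH:5]=[S+:7]/[O-:4].O=C[CH:9]=[CH2:2]>>CC(C)[C@H:5]1[S:7][O:4][CH2:2][C@@H:9]1C=O`.

What do all seven share? Two bonds form, C5-C9 and O4-C2, and nothing breaks as drawn. C5-S7 drops to a single bond, and C9-C2 drops to a single bond. The reacting atoms C5, S7, O4, C2 and C9 form a ring of five atoms at the transition state, and that ring is there in each product.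

Where does the varied group sit? It hangs directly on C9, the alkene carbon that bonds to C5. The other alkene carbon, C2, is a methylene end, and it bonds to O4. The group therefore stands right next to one of the two reacting centres.

Let us sort the seven by what we can draw. In the formyl, trifluoroacetyl, carbamoyl and methoxycarbonyl members, the atom bonded to C9 is a carbonyl carbon. In the pentafluoroethyl and trifluoromethyl members, it is a saturated carbon that bears fluorine, two atoms of it in the former and three in the latter. In the oxazol-2-yl member, `C=Cc1ncco1`, it is a ring carbon that stands between the oxygen and the nitrogen of a five-membered ring.

Three things are open on the board. How high is each barrier? How do the two new bonds stand at each transition state? Which of those distances goes along with the barrier?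

Energies are given in electronic energy at ωB97M-V/def2-TZVP//B3LYP-D3(BJ)/def2-SVP in the gas phase, unless something else is named, and a barrier is counted from the separated molecules. The members are compared by their exo transition states, and the endo ones are left out. We take the barriers first, all at once, and write them in a column: in rising order of the barrier in electronic energy above the separated molecules at ωB97M-V/def2-TZVP//B3LYP-D3(BJ)/def2-SVP in the gas phase: the trifluoroacetyl member, 14.5 kcal/mol; the formyl member, 16.1 kcal/mol, and the methoxycarbonyl member, 16.5 kcal/mol, and the carbamoyl member, 17.0 kcal/mol, about the same; the oxazol-2-yl member, 18.4 kcal/mol, and the pentafluoroethyl member, 18.5 kcal/mol, and the trifluoromethyl member, 19.0 kcal/mol, about the same.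

Now we turn to the saddle points themselves. The bond orders are of Wiberg's kind, in the IAO basis and the charges are IAO charges, at B3LYP-D3(BJ)/def2-SVP. The transition state is early in all seven members. Let us pick out two members, one with a carbonyl carbon on C9 and one with fluorine on that neighbouring carbon. At the transition state of the trifluoroacetyl member, C5-C9 is less advanced than O4-C2, and at the transition state of the trifluoromethyl member, O4-C2 and C5-C9 are about equally far along. Beside those two statements we write a synchronicity of 0.69 at the transition state of the trifluoroacetyl member and a synchronicity of 0.93 at the transition state of the trifluoromethyl member.

Next we need the distances for every member, and we keep our three groups together on the board. The carbonyl groups open with 2.36 Å for C5-C9 and 1.95 Å for O4-C2 at the transition state of the formyl member, and with 2.45 Å for C5-C9 and 1.87 Å for O4-C2 at the transition state of the trifluoroacetyl member. Their two companions have 2.29 Å for C5-C9 and 2.02 Å for O4-C2 at the transition state of the carbamoyl member, and 2.34 Å for C5-C9 and 1.98 Å for O4-C2 at the transition state of the methoxycarbonyl member. The fluorinated groups give 2.32 Å for C5-C9 and 2.01 Å for O4-C2 at the transition state of the pentafluoroethyl member, and 2.32 Å for C5-C9 and 2.02 Å for O4-C2 at the transition state of the trifluoromethyl member. The ring on C9 gives 2.33 Å for C5-C9 and 1.98 Å for O4-C2 at the transition state of the oxazol-2-yl member.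

Does the C5-C9 distance go along with the barrier?

Among the seven members, in eight of the nine pairs that differ in both, the lower barrier in electronic energy above the separated molecules at ωB97M-V/def2-TZVP//B3LYP-D3(BJ)/def2-SVP in the gas phase goes with the longer C5-C9 distance at the transition state, in the other one with the shorter; in six further pairs the barrier differs though that distance does not.

And does the O4-C2 distance go along with the barrier?

Among the seven members, in nine of the ten pairs that differ in both, the lower barrier in electronic energy above the separated molecules at ωB97M-V/def2-TZVP//B3LYP-D3(BJ)/def2-SVP in the gas phase goes with the shorter O4-C2 distance at the transition state, in the other one with the longer; in five further pairs the barrier differs though that distance does not.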